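Bonds to make and break in `C[N+:1](=[CH2:7])[CH2-:4].COC(=O)C[C:8]#[C:3]C>>COC(=O)C[C:8]1=[C:3](C)[CH2:7][N:1](C)[CH2:4]1`: C7-C3 and C4-C8 form, and as drawn no bond breaks outright. C7-N1 drops to a single bond and C3-C8 drops to a double bond. Worth spelling out the partners for later. In `[CH2:7]=[N+:1]([CH2-:4])C` the central atom N1 carries a methyl group and a plus charge, C7 is double-bonded to N1, and C4 carries the minus charge. In the alkyne `C[C:3]#[C:8]CC(=O)OC`, C3 carries a methyl group and C8 carries the group that varies. C7 meets C3, C4 meets C8, and the reacting atoms N1, C7, C3, C8 and C4 form a ring of five atoms at the transition state. The product `COC(=O)C[C:8]1=[C:3](C)[CH2:7][N:1](C)[CH2:4]1` has those same five atoms as its ring, with C3-C8 as the ring double bond.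

All eleven members share this skeleton of change. The first partner stays the same throughout, and so does the methyl group on C3. What differs is one group on C8, so the variation sits directly on a reacting atom.

Sorting the members by drawing gives three families. In two of them a methylene link stands between C8 and the functional group: the (methoxycarbonyl)methyl member above, with its ester group, and the cyanomethyl member `C[C:3]#[C:8]CC#N`, with its cyano group. In seven, a benzene ring is bonded straight to C8. Of these, the 4-bromophenyl, 4-chlorophenyl, 4-fluorophenyl and 4-nitrophenyl members have one group on the ring carbon opposite the point of attachment. The 3-fluorophenyl and 3,5-difluorophenyl members have fluorine at meta positions. The pentafluorophenyl member `C[C:3]#[C:8]c1c(F)c(F)c(F)c(F)c1F` has fluorine on every free ring carbon, and it is the one benzene ring here with fluorine right beside the point of attachment. In the last two, the ring carbon on C8 is itself bonded to a ring nitrogen: the 2-pyridyl member `CC#Cc1ccccn1` and the oxazol-2-yl member `CC#Cc1ncco1`, whose ring carbon also bears an oxygen.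

Questions to keep open: how high is each barrier, and which other quantity moves along with it from member to member?

Here the level is ωB97M-V/def2-TZVP//B3LYP-D3(BJ)/def2-SVP in the gas phase, energies are told in electronic energy and a barrier is measured from the complex of the two partners, save where something else is named.

Begin with two halogen rings: the barrier in electronic energy above the complex of the two partners at ωB97M-V/def2-TZVP//B3LYP-D3(BJ)/def2-SVP in the gas phase for the 4-bromophenyl member, 5.7 kcal/mol, and that for the 4-chlorophenyl member, 6.0 kcal/mol, are about the same. Now the meta pair: the barrier in electronic energy above the complex of the two partners at ωB97M-V/def2-TZVP//B3LYP-D3(BJ)/def2-SVP in the gas phase for the 3,5-difluorophenyl member, 4.5 kcal/mol, is lower than that for the 3-fluorophenyl member, 5.6 kcal/mol. The remaining halogen ring goes beside the ring with two heteroatoms: the barrier in electronic energy above the complex of the two partners at ωB97M-V/def2-TZVP//B3LYP-D3(BJ)/def2-SVP in the gas phase for the oxazol-2-yl member, 4.4 kcal/mol, is lower than that for the 4-fluorophenyl member, 6.5 kcal/mol. Two rings of quite different drawing go side by side next: the barrier in electronic energy above the complex of the two partners at ωB97M-V/def2-TZVP//B3LYP-D3(BJ)/def2-SVP in the gas phase for the pentafluorophenyl member, 3.8 kcal/mol, and that for the 4-nitrophenyl member, 3.8 kcal/mol, are about the same. The other ring with a nitrogen comes in with a barrier of 5.3 kcal/mol in electronic energy above the complex of the two partners at ωB97M-V/def2-TZVP//B3LYP-D3(BJ)/def2-SVP in the gas phase for the 2-pyridyl member. Then the methylene-linked groups, one at a time. The nitrile brings a barrier of 5.4 kcal/mol in electronic energy above the complex of the two partners at ωB97M-V/def2-TZVP//B3LYP-D3(BJ)/def2-SVP in the gas phase for the cyanomethyl member. The ester brings a barrier of 6.0 kcal/mol in electronic energy above the complex of the two partners at ωB97M-V/def2-TZVP//B3LYP-D3(BJ)/def2-SVP in the gas phase for the (methoxycarbonyl)methyl member. For the whole set, the calculation finds a range of 2.7 kcal/mol between the lowest and the highest value of the barrier in electronic energy above the complex of the two partners at ωB97M-V/def2-TZVP//B3LYP-D3(BJ)/def2-SVP in the gas phase in the series.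

On to the transition state itself. Bond orders are Wiberg bond orders in the IAO basis and charges are IAO charges, at B3LYP-D3(BJ)/def2-SVP. The transition state is early in all eleven members.

Which of the two new bonds has come further? Take the methylene-linked pair to begin with: C4-C8 and C7-C3 are about equally far along at the transition state of the cyanomethyl member, and C7-C3 and C4-C8 are about equally far along at the transition state of the (methoxycarbonyl)methyl member. Now a ring on C8, the one with the nitro group: C7-C3 has made 19% of its change in bond order at the transition state of the 4-nitrophenyl member, and C4-C8 has made 10% of its change in bond order.

How evenly do the two bonds change across the families? The methylene-linked pair stands at a synchronicity of 1.00 at the transition state of the cyanomethyl member and a synchronicity of 0.98 at the transition state of the (methoxycarbonyl)methyl member. Three benzene rings stand at a synchronicity of 0.84 at the transition state of the 4-fluorophenyl member, a synchronicity of 0.76 at the transition state of the pentafluorophenyl member and a synchronicity of 0.70 at the transition state of the 4-nitrophenyl member. The two rings with a nitrogen stand at a synchronicity of 0.75 at the transition state of the 2-pyridyl member and a synchronicity of 0.77 at the transition state of the oxazol-2-yl member.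

And the C7-C3 length at the transition state? Those same two rings have a C7-C3 distance of 2.38 Å at the transition state of the 2-pyridyl member and a C7-C3 distance of 2.40 Å at the transition state of the oxazol-2-yl member. The methylene-linked pair has a C7-C3 distance of 2.53 Å at the transition state of the cyanomethyl member and a C7-C3 distance of 2.48 Å at the transition state of the (methoxycarbonyl)methyl member.

What about the charge on C8 at the reactant end of the path, the atom that carries the variation? One member from each family: -0.07 e on C8 at the reactant end of the path for the (methoxycarbonyl)methyl member, -0.08 e on C8 at the reactant end of the path for the 4-nitrophenyl member and -0.09 e on C8 at the reactant end of the path for the oxazol-2-yl member. Across the series the barrier in electronic energy above the complex of the two partners at ωB97M-V/def2-TZVP//B3LYP-D3(BJ)/def2-SVP in the gas phase shows no usable straight-line relation with the charge on C8 at the reactant end of the path.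

Now the two ends of the path, from one family to the next. The ring with two heteroatoms brings a reaction energy for the oxazol-2-yl member of -84.8 kcal/mol in electronic energy between the minima at the two ends of the path at ωB97M-V/def2-TZVP//B3LYP-D3(BJ)/def2-SVP in the gas phase. The nitrile has a reaction energy for the cyanomethyl member of -82.0 kcal/mol in electronic energy between the minima at the two ends of the path at ωB97M-V/def2-TZVP//B3LYP-D3(BJ)/def2-SVP in the gas phase. The ring with five fluorines has a reaction energy for the pentafluorophenyl member of -81.5 kcal/mol in electronic energy between the minima at the two ends of the path at ωB97M-V/def2-TZVP//B3LYP-D3(BJ)/def2-SVP in the gas phase. The nitro-bearing ring has a reaction energy for the 4-nitrophenyl member of -81.0 kcal/mol in electronic energy between the minima at the two ends of the path at ωB97M-V/def2-TZVP//B3LYP-D3(BJ)/def2-SVP in the gas phase. The bromine-bearing ring has a reaction energy for the 4-bromophenyl member of -80.3 kcal/mol in electronic energy between the minima at the two ends of the path at ωB97M-V/def2-TZVP//B3LYP-D3(BJ)/def2-SVP in the gas phase. The fluorine-bearing ring with its one halogen opposite the point of attachment has a reaction energy for the 4-fluorophenyl member of -80.1 kcal/mol in electronic energy between the minima at the two ends of the path at ωB97M-V/def2-TZVP//B3LYP-D3(BJ)/def2-SVP in the gas phase.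

Does the reaction energy go along with the barrier here?

Among the eleven members, in every pair that differs in both, the lower barrier in electronic energy above the complex of the two partners at ωB97M-V/def2-TZVP//B3LYP-D3(BJ)/def2-SVP in the gas phase goes with the lower reaction energy between the minima at the two ends of the path; in thirteen further pairs the barrier differs though the reaction energy does not.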